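`CC[C:4]1=[CH:1][CH:3]=[CH:5][C@:2]1(C)[C:9](=O)OC`

The question is what happens in the reaction below: which bonds change, where the transition state lies and how high it stands.

In the reactant, C2 is the one ring carbon with four single bonds: it carries a methyl group and the methyl ester group, attached through the carbonyl carbon C9. C4 stands next to C2 in the five-membered ring and bears an ethyl group. The remaining ring atoms C1, C3 and C5 each carry one hydrogen. C4 is double-bonded to C1, C3 is double-bonded to C5, and C5 closes the ring onto C2.

The reaction as drawn is `CC[C:4]1=[CH:1][CH:3]=[CH:5][C@:2]1(C)[C:9](=O)OC>>CC[C@@:4]1([C:9](=O)OC)[CH:1]=[CH:3][CH:5]=[C:2]1C`. As drawn, from left to right, this step is a [1,5]-sigmatropic shift of an acyl group around a cyclopentadiene ring.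

Comparing the two sides, C9-C4 forms and C9-C2 breaks, so the ester group ends up on C4, next to the ethyl group, and C2 keeps its methyl group as sole substituent. In the ring as drawn, C2-C5 rises to a double bond and C1-C3 rises to a double bond, while C4-C1 drops to a single bond and C3-C5 drops to a single bond. C4 becomes the ring carbon with four single bonds.

In what comes next, barriers are counted from the minimum at the reactant end of the path; unless something else is named they are given in electronic energy, in the gas phase, at B3LYP-D3(BJ)/def2-SVP. Likewise, the bond orders are of Wiberg's kind, in the IAO basis.

Take C9 and its distances to C4 and to C2. At 26% of the stretch of the path in which the bonds change the electronic energy at B3LYP-D3(BJ)/def2-SVP in the gas phase is 18.0 kcal/mol above the minimum at the reactant end of the path, with C9-C4 at 2.12 Å (bond order 0.13), C9-C2 at 1.69 Å (0.76).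

Where does the transition state lie? The transition state lies at 48% of the stretch of the path in which the bonds change.

How far have C9-C4 and C9-C2 changed there, taken as a pair? The two forming and breaking bonds have made 50% of their change in bond order at the transition state, on average: by that measure (under 40% early, over 60% late) it is central; where it lies on the way, in per cent of the stretch, is another measure.

How high is that transition state? The climb comes out as a 28.5 kcal/mol barrier in electronic energy above the minimum at the reactant end of the path at B3LYP-D3(BJ)/def2-SVP in the gas phase. Beside it stands a 30.7 kcal/mol barrier in electronic energy above the minimum at the reactant end of the path at ωB97M-V/def2-TZVP//B3LYP-D3(BJ)/def2-SVP in the gas phase. The path has a single stage.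

Return to C9, with C9-C4 and C9-C2 in view. At 97% of the stretch of the path in which the bonds change the electronic energy at B3LYP-D3(BJ)/def2-SVP in the gas phase is 6.9 kcal/mol above the minimum at the reactant end of the path, with C9-C4 at 1.57 Å (bond order 0.87), C9-C2 at 2.27 Å (0.06). The point at 97% of that stretch is not the path's end: its energy stands 8.6 kcal/mol above the minimum at the product end of the path. The calculation gives a -1.7 kcal/mol reaction energy in electronic energy between the minima at the two ends of the path at B3LYP-D3(BJ)/def2-SVP in the gas phase.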